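In `C[C:6](C)=[CH:4][CH2:3][CH:1]=O>>C[C:6](C)([CH:1]=O)[CH:4]=[CH2:3]`, the bond C6-C1 has to form and the bond C3-C1 has to break. What is called its class here: steps of two public data sets, computed anew, whose bonds form, break and change in order between the same elements and in the same pattern as this one's. The reactant is an aldehyde of six carbon atoms with one carbon-carbon double bond in its chain. Its carbonyl carbon C1 bears the oxygen and one hydrogen, and its remaining single bond goes to C3, a methylene carbon. C3 is bonded to C4, which bears one hydrogen and is one end of the double bond. C6 is the other end of that double bond; it bears two methyl groups and no hydrogen. The three carbons C3, C4 and C6 make up the allyl unit of the molecule, and the aldehyde group stands on one end of it, at C3. In the step that group passes as a whole to the other end, C6, and C1 keeps its oxygen and its hydrogen. Every other carbon also keeps the hydrogens it bears in the reactant, so reactant and product are isomers. Within the allyl unit, in the same step, C3-C4 rises to a double bond and C6-C4 drops to a single bond. What is new in the product is a quaternary carbon at C6, bonded to C1, to C4 and to the two methyl groups, and a terminal double bond with C3 as its methylene end. The carbon-oxygen double bond stands as drawn on both sides of the arrow. At the saddle point the reacting atoms C1, C3, C4 and C6 form a ring of four atoms. Gas phase, electronic energies, barriers from the minimum at the reactant end of the path; the geometries come from B3LYP-D3(BJ)/def2-SVP. This step's barrier is 62.6 kcal/mol at M06-2X/def2-TZVP and 64.5 kcal/mol at ωB97M-V/def2-TZVP: it moves by +1.9 kcal/mol. The class's own record, 808 steps computed alike: a median move of +0.4 kcal/mol, eight of ten from -1.1 kcal/mol to +2.2 kcal/mol: this step lies inside that span. The class's median move, +0.4 kcal/mol, is small: what counts on a next step of this class computed alike is the allowance: the barrier at M06-2X/def2-TZVP with the median added came within 1.8 kcal/mol of the barrier at ωB97M-V/def2-TZVP in eight of ten or more of these steps. For this step too the sum came within the allowance: 63.0 kcal/mol, 1.5 kcal/mol from its barrier at ωB97M-V/def2-TZVP; taken as it is, the barrier at M06-2X/def2-TZVP misses that at ωB97M-V/def2-TZVP by 1.9 kcal/mol; this step is one of the 808 steps counted.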